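The reaction to follow is `Fc1ccccc1[C:8]#[N+:6][S-:3].C1CC1[C:5]#[CH:1]>>Fc1ccccc1-[c:8]1[n:6][s:3][c:5](C2CC2)[cH:1]1`. On the left of the arrow, C8 carries an aryl ring with a fluorine on the ring carbon next to the point of attachment, and C8 is triple-bonded to N6, which bears a formal positive charge. S3, bonded to N6, bears a formal negative charge. In the alkyne, C5 carries a cyclopropyl ring and C1 carries a hydrogen. Two new bonds form in this step, C8-C1 and S3-C5, and they join the two ends of one partner to the two ends of the other. The product is a five-membered ring in which sulfur and nitrogen are bonded to each other, with the aryl and cyclopropyl rings as substituents. The step drawn here, read from left to right, is a 1,3-dipolar cycloaddition of a nitrile sulfide to an alkyne.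

How high is the barrier of this step? What number stands for the same saddle point when the kind of energy changes, and what number when the level changes on the same geometries? One convention comes ahead of all numbers: energies are given in electronic energy at ωB97M-V/def2-TZVP//B3LYP-D3(BJ)/def2-SVP in the gas phase, unless something else is named, and a barrier is counted from the separated molecules. For this step the calculation arrives at a barrier in electronic energy above the separated molecules at ωB97M-V/def2-TZVP//B3LYP-D3(BJ)/def2-SVP in the gas phase that comes to 11.5 kcal/mol.

The bare electronic energy is the starting point for the other kinds. Zero-point energy comes next, with a barrier in electronic energy with zero-point energy above the separated molecules at ωB97M-V/def2-TZVP//B3LYP-D3(BJ)/def2-SVP in the gas phase that comes to 11.9 kcal/mol. As a shift, going from electronic energy to electronic energy with zero-point energy at B3LYP-D3(BJ)/def2-SVP in the gas phase moves the barrier, counted from the separated molecules, by 0.3 kcal/mol, which counts as about the same. Enthalpy is the following kind, and it brings a barrier in enthalpy above the separated molecules at ωB97M-V/def2-TZVP//B3LYP-D3(BJ)/def2-SVP in the gas phase that comes to 11.8 kcal/mol. As a shift, going from electronic energy to enthalpy at B3LYP-D3(BJ)/def2-SVP in the gas phase moves the barrier, counted from the separated molecules, by 0.2 kcal/mol, which counts as about the same. Free energy is the next kind, with a barrier in free energy (harmonic, 1 atm) above the separated molecules at ωB97M-V/def2-TZVP//B3LYP-D3(BJ)/def2-SVP in the gas phase that comes to 23.6 kcal/mol. As a shift, going from electronic energy to free energy (harmonic, 1 atm) at B3LYP-D3(BJ)/def2-SVP in the gas phase raises the barrier, counted from the separated molecules, by 12.1 kcal/mol.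

The vibrations can also be treated differently. In the treatment of low modes after Grimme, the entropy of each vibration lies between that of a harmonic oscillator and that of a free rotor, the softer the vibration, the closer to the rotor, while zero-point energy and enthalpy stay harmonic. This treatment yields a barrier in free energy (low modes after Grimme, 1 atm) above the separated molecules at ωB97M-V/def2-TZVP//B3LYP-D3(BJ)/def2-SVP in the gas phase that comes to 24.9 kcal/mol. As a shift, going from electronic energy to free energy (low modes after Grimme, 1 atm) at B3LYP-D3(BJ)/def2-SVP in the gas phase raises the barrier, counted from the separated molecules, by 13.3 kcal/mol.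

The standard state is a further choice. The harmonic treatment then gives a barrier in free energy (harmonic, 1 M) above the separated molecules at ωB97M-V/def2-TZVP//B3LYP-D3(BJ)/def2-SVP in the gas phase that comes to 21.7 kcal/mol. As a shift, going from electronic energy to free energy (harmonic, 1 M) at B3LYP-D3(BJ)/def2-SVP in the gas phase raises the barrier, counted from the separated molecules, by 10.2 kcal/mol. The treatment after Grimme gives a barrier in free energy (low modes after Grimme, 1 M) above the separated molecules at ωB97M-V/def2-TZVP//B3LYP-D3(BJ)/def2-SVP in the gas phase that comes to 23.0 kcal/mol. As a shift, going from electronic energy to free energy (low modes after Grimme, 1 M) at B3LYP-D3(BJ)/def2-SVP in the gas phase raises the barrier, counted from the separated molecules, by 11.4 kcal/mol.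

What remains is the level of theory, with the structures held as they are. With the saddle point and the minima on both sides kept as optimised at B3LYP-D3(BJ)/def2-SVP, the barrier in electronic energy above the separated molecules in the gas phase comes to 7.5 kcal/mol at B3LYP-D3(BJ)/def2-SVP, 12.6 kcal/mol at M06-2X/6-311+G(d,p), 13.5 kcal/mol at ωB97X-D/def2-TZVP and 11.5 kcal/mol at ωB97M-V/def2-TZVP. Set against the level of the geometries, the two remaining comparisons read as follows. Going from B3LYP-D3(BJ)/def2-SVP to M06-2X/6-311+G(d,p)//B3LYP-D3(BJ)/def2-SVP, in electronic energy in the gas phase, raises the barrier, counted from the separated molecules, by 5.0 kcal/mol. Likewise, going from B3LYP-D3(BJ)/def2-SVP to ωB97X-D/def2-TZVP//B3LYP-D3(BJ)/def2-SVP, in electronic energy in the gas phase, raises the barrier, counted from the separated molecules, by 5.9 kcal/mol.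

Where does the step lead? The path has a -68.9 kcal/mol reaction energy in electronic energy between the minima at the two ends of the path at B3LYP-D3(BJ)/def2-SVP in the gas phase. The path also has a -77.7 kcal/mol reaction energy in electronic energy between the minima at the two ends of the path at ωB97M-V/def2-TZVP//B3LYP-D3(BJ)/def2-SVP in the gas phase.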